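`C[c:10]1[n:7][n:3][cH:1][n:9][n:4]1.C1CC1[CH:8]=[CH2:6]>>C[C@@:10]12[N:7]=[N:3][C@@H:1]([N:9]=[N:4]1)[CH2:6][C@H:8]2C1CC1`

`C[c:10]1[n:7][n:3][cH:1][n:9][n:4]1.CCS[CH:8]=[CH2:6]>>CCS[C@H:8]1[C@:10]2(C)[N:7]=[N:3][C@@H:1]([N:9]=[N:4]2)[CH2:6]1`

Taken from left to right as drawn, each of the two reactions is a Diels-Alder reaction of an azine with an alkene or allene.

One group is all that separates the two structures: on C8 the cyclopropyl member carries a cyclopropyl ring, and the ethylthio member carries an ethylthio group, joined to C8 through its sulfur. The left-hand side of each reaction holds two molecules. The azine is a six-membered ring of four nitrogens, N7, N3, N9 and N4, and two carbons, with a methyl group on C10 and a hydrogen on C1. The alkene has its double bond between C8 and C6, and C6 is a methylene end. The right-hand side of each reaction is one bicyclic molecule, with C10 and C1 as bridgeheads. Three bridges of two atoms each link them: N7 and N3, N4 and N9, C8 and C6. Two bonds form, C10-C8 and C1-C6. No link between two atoms is gone altogether, but C8-C6 drops to a single bond, as do C10-N7, C10-N4, N9-C1 and N3-C1, while N7-N3 and N4-N9 each rise to a double bond. The changed group sits directly on C8, an atom whose bonds change, on both sides: on the left at the substituted end of the alkene, on the right on a ring carbon bonded to C10 and C6.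

A difference of 1.0 kcal/mol or less is too close to call; above that, the lower reaction energy is the more negative or less positive one; a reaction energy is, for both members, the difference between the separate, relaxed molecules of the two sides, left-hand side subtracted from right-hand side; structures are not part of the comparison: reactants and products are those optimised at B3LYP-D3(BJ)/def2-SVP for both levels; neither the kind of energy nor the medium changes: each number is an electronic reaction energy in the gas phase.

At B3LYP/def2-SVP the reaction energy of the cyclopropyl member is -12.4 kcal/mol and that of the ethylthio member -9.7 kcal/mol; the two differ by 2.7 kcal/mol, with the cyclopropyl member the lower.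

The cyclopropyl member has a reaction energy of -22.2 kcal/mol at B3LYP-D3(BJ)/def2-SVP, the ethylthio member one of -20.9 kcal/mol; the cyclopropyl member's reaction energy is the lower of the two, by 1.3 kcal/mol.

On paper, the ethylthio member's reaction forwards and the cyclopropyl member's backwards add up to an exchange, whose energy is the ethylthio member's reaction energy less the cyclopropyl member's.

The cyclopropyl member's reaction energy shifts by -9.8 kcal/mol between B3LYP/def2-SVP and B3LYP-D3(BJ)/def2-SVP; the ethylthio member's shifts by -11.2 kcal/mol; the difference between the two changes by 1.4 kcal/mol, from +2.7 kcal/mol to +1.3 kcal/mol.

In this class, where 319 pairs of 277 reactions are counted, one reaction energy shifts by 10.3 kcal/mol and a pair's difference by 1.0 kcal/mol (median sizes); in eight pairs out of ten the difference changes by 2.0 kcal/mol at most; 261 pairs can be ranked at B3LYP/def2-SVP, and at B3LYP-D3(BJ)/def2-SVP the ranking is unchanged in 209, reversed in 1 and lost, as too close, in 51; this pair was itself counted for the class.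

If a further pair from the class is to be judged, no correction is applied: the difference at B3LYP/def2-SVP is taken over at B3LYP-D3(BJ)/def2-SVP, and eight times out of ten that misses by 2.0 kcal/mol or less; the lower member stays the lower in 209 of 261 pairs that can be ranked; one reaction energy alone shifts by 10.3 kcal/mol in the median, at least double the 1.0 kcal/mol of a difference; the accuracy of either level is not what these counts test.

This pair: a change of 1.4 kcal/mol in the difference, within the 2.0 kcal/mol that covers eight pairs in ten; the ranking is the same both times: the cyclopropyl member lies lower at B3LYP/def2-SVP and at B3LYP-D3(BJ)/def2-SVP.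

How often such an estimate holds was counted on some computed cases of the class; for further cases it may hold less often.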